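Which of the two new carbon-nitrogen bonds in this step is the longer one at the saddle point? Here is the step as drawn: `[C@@H]1(O[C@@H](n2c3c(nc2)c(ncn3)N)C[C@]1([C:5]#[CH:2])O)CO.C1([N:3]=[N+:8]=[N-:6])CCCCC1>>[n:3]1(C2CCCCC2)[c:5]([C@]2([C@H](O[C@H](C2)n2c3ncnc(c3nc2)N)CO)O)[cH:2][n:6][n:8]1`. In kind, the step is a cycloaddition of an azide to a terminal alkyne that gives the 1,5-triazole.

Take the drawing itself. The substrate carries an adenine base on a five-membered ring with one ring oxygen. One ring carbon holds a hydroxyl group and the alkyne, and the carbon next to it holds a hydroxymethyl group. C5 is the alkyne carbon bonded to that ring carbon, and C2 is the alkyne carbon that carries a hydrogen. The cyclohexyl azide has a chain of three nitrogens: N3 holds the cyclohexyl ring, N8 stands in the middle with the formal positive charge, and N6 is the outer atom with the formal negative charge.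

Two bonds have to form, C2-N6 and C5-N3, and as drawn none breaks. In the product, the two atoms that carry groups, C5 and N3, are bonded to each other, and C2 with its hydrogen is bonded to N6. The new ring is a five-membered triazole.

That leaves plain questions. Do the two new bonds form to the same extent at the saddle point, given that one pair of atoms carries groups and the other does not? And what happens there to the alkyne link and to the two links of the azide chain?

Now the saddle point. Of the two new bonds, C5-N3 at the transition state, 2.19 Å, is longer than C2-N6, 2.09 Å. Lengths alone give no measure of how much bonding is present. Here, GFN2-xTB gave the Wiberg bond orders and the charges. The new bonds show a bond order of 0.29 for C2-N6 at the saddle and a bond order of 0.24 for C5-N3. The alkyne link has a bond order of 2.59 for C2-C5. The azide chain has a bond order of 1.49 for N3-N8 and a bond order of 2.06 for N8-N6.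

And how long are the two new bonds in the product? The triazole has C2-N6 at 1.35 Å at the product end and C5-N3 at 1.36 Å at the product end.

Next comes the energy of the step. The origin of both energies and geometries is the neural network potential OrbMol v2. The potential aims to copy ωB97M-V with def2-TZVPD. A small network trained on related steps at the potential's target DFT level corrected geometries and energies alike. For the numbers below, barriers count from the partners' complex, as gas-phase electronic energy. How high is the climb? The calculation gives a 21.8 kcal/mol barrier. And where does the step finish? The product side comes with a reaction energy of -70.0 kcal/mol, between the two end minima. A single conformer and arrangement of the partners was followed, and a lower one is not ruled out.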